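Take the groups on the reacting atoms, as you see them in `C#[C:5][O:9][CH2:8][O:4]C>>[O:9]=[CH2:8].C#[C:5][O:4]C`. An ethynyl group sits on O9 through C5, a methyl group sits on O4, and C8 is a methylene carbon with O9 on one side and O4 on the other. What is called its class here: steps of two public data sets, computed anew, whose bonds form, break and change in order between the same elements and in the same pattern as this one's.

What do you have on the left of the arrow? One open-chain molecule, an ether with two oxygens on a single carbon, carrying no ring and no formal charge. Now go along the chain. C5 has two neighbours: O9 through a single bond and the terminal carbon through a triple bond, and that terminal carbon bears one hydrogen. O9 links C5 to C8. C8 bears two hydrogens besides its two oxygens. O4 links C8 to the methyl carbon.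

And on the right? Two molecules: formaldehyde, `C=O`, and methoxyacetylene, `C#COC`.

Which bonds have to go? Read the labels across the arrow: O9-C5 breaks, and C8-O4 breaks. What is new? O4-C5 forms, so C5 now bears the methoxy group where it bore O9. C8-O9 rises to a double bond, and C8 keeps its two hydrogens. The methyl group stays on O4 and the terminal carbon stays on C5, as drawn on both sides.

Where do these four bonds meet? At the saddle point the reacting atoms C5, O9, C8 and O4 form a ring of four atoms.

The geometries come from B3LYP-D3(BJ)/def2-SVP; the barriers, electronic energies in the gas phase, count from the minimum at the reactant end of the path. The barrier of this step: 72.7 kcal/mol at M06-2X/def2-TZVP; 69.8 kcal/mol at ωB97M-V/def2-TZVP; the move, -2.9 kcal/mol. That move has a median of -3.6 kcal/mol in its class (112 steps computed alike) and runs from -5.0 kcal/mol to -2.8 kcal/mol in eight of ten: this step lies inside that span. A next step of this class computed alike: its barrier at M06-2X/def2-TZVP plus the class's median, give or take 1.4 kcal/mol, is what to expect at ωB97M-V/def2-TZVP: it held in eight of ten or more of these steps. This step's own sum, 69.1 kcal/mol, misses its barrier at ωB97M-V/def2-TZVP by 0.7 kcal/mol: within the allowance; with nothing added the two barriers lie 2.9 kcal/mol apart; this step is itself among the 112 steps counted.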